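`O=[C:5]=[CH:6]Br.COC(C[CH:1]=[O:2])OC`

Start with the bonds: what has to be made between C6 and C1 and between C5 and O2, and what becomes of C6-C5 and C1-O2, in `O=[C:5]=[CH:6]Br.COC(C[CH:1]=[O:2])OC>>COC(C[C@@H:1]1[C@H:6](Br)[C:5](=O)[O:2]1)OC`? As drawn, from left to right, this step is a [2+2] cycloaddition of a ketene with a carbonyl compound to a beta-lactone.

Take the left-hand molecule, `O=[C:5]=[CH:6]Br`. It is a ketene carrying one bromine: C5 is the central carbon, double-bonded to C6 and to an unlabelled oxygen atom, and C6 bears one hydrogen and the bromine. Its partner, `COC(C[CH:1]=[O:2])OC`, is an aldehyde. C1 is the carbonyl carbon and O2 its oxygen, and C1 bears one hydrogen and a methylene group. That methylene group is joined to a carbon with two methoxy groups and one hydrogen, a dimethyl acetal, and none of the bonds in this part of the molecule changes.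

So what has to happen between these two molecules? Two bonds form, and you can name both. C6-C1 joins the bromine-bearing carbon of the ketene to the aldehyde carbon, and C5-O2 joins the central carbon of the ketene to the aldehyde oxygen. Does anything break outright? Nothing does. C6-C5 drops to a single bond, and C1-O2 drops to a single bond.

What is new in the product, `COC(C[C@@H:1]1[C@H:6](Br)[C:5](=O)[O:2]1)OC`? It has a four-membered ring of C1, C6, C5 and O2. C5 now bears the ring oxygen and keeps its unlabelled oxygen as a carbonyl group. C6 bears the bromine and one hydrogen, C1 bears one hydrogen and the acetal chain, and both are drawn as stereocentres.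

B3LYP-D3(BJ)/def2-SVP, gas phase, for energies, geometries and harmonic frequencies alike; in this class two molecules meet at the saddle point, and both barriers count from the separated molecules. The energy that vibrations keep at absolute zero, the zero-point energy, differs between starting point and saddle point: that difference is added. In electronic energy 15.2 kcal/mol, with zero-point energy 16.8 kcal/mol: this reaction's correction comes to +1.6 kcal/mol. In the 380 reactions counted for this class the median correction is +1.6 kcal/mol, four in five from +1.2 kcal/mol to +1.9 kcal/mol. What to try on a further reaction of the class: add 1.6 kcal/mol, allow a margin of 0.4 kcal/mol; at least four cases in five stayed inside that. Here: 15.2 kcal/mol plus 1.6 kcal/mol makes 16.8 kcal/mol, against 16.8 kcal/mol computed: 0.0 kcal/mol apart, inside the margin.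

How often such an estimate holds was counted on some computed cases of the class; for further cases it may hold less often.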